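How high is the barrier of the step `c1c(-c2ccc(C)cc2)nnn1C[c:6]1onc([cH:3]1)-c1ccccc1.[CH3:4]>>c1c(C)ccc(c1)-c1cn(C[C:6]2ON=C([C@H:3]2[CH3:4])c2ccccc2)nn1`, and how long is the forming bond at the transition state?

C3 carries one hydrogen and stands in a five-membered ring, bonded to C6 and to the ring carbon that bears the phenyl group. C6 is bonded to the ring oxygen and carries the methylene group of the triazolylmethyl substituent. The methyl radical brings C4, which bears three hydrogens and the unpaired electron. One bond forms, C3-C4, and C6-C3 becomes single. In the product C3 is tetrahedral and the unpaired electron sits on C6. What happens here is an attack of a small carbon radical at a carbon of a five-membered aromatic ring.

The forecaster reasoned that polar assistance at C3 would be weak. It expected the barrier to resemble that of methyl addition to a simple arene or to sit slightly above it. The forecaster argued that a ring less aromatic than benzene should ease the addition. It reasoned that the poorly delocalised radical on C6 would offset this ease. The forecaster concluded that an exothermic step should have an early transition state with a long forming C3-C4 bond.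

Now the geometry. The optimised transition state has C3-C4 measuring 2.15 Å at the saddle point, and the product shows C3-C4 measuring 1.53 Å at the path's product end. The blind forecast of 2.28 Å for C3-C4 at the saddle was 0.13 Å too long. The ring bond appears as C6-C3 at 1.35 Å at the path's start, C6-C3 at 1.38 Å in the transition structure and C6-C3 at 1.49 Å at the path's end.

Next comes the height of the step. Barriers start from the separated molecules, as gas-phase electronic energy. The neural network potential OrbMol v2 produced energies and coordinates. The addition of the methyl radical to the substrate has a barrier that comes to 9.8 kcal/mol. The blind guess of 9.5 kcal/mol for the barrier turned out 0.3 kcal/mol too low. For the step as a whole, the computation finds a reaction energy of -18.5 kcal/mol between the separated, relaxed molecules of the two sides. The path was traced from one initial conformer. The potential stands in for ωB97M-V/def2-TZVPD. The energy of the separated reactants was raised by four tenths of a kcal/mol, to agree with DFT on like steps.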